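Start with the groups in `CC(C)(C)[C:3]1=[CH:5][C@@H:4]2[O:7][C:9](=O)[C@@:1]1(C(F)(F)F)[CH:8]=[CH:10]2>>O=[C:9]=[O:7].CC(C)(C)[c:3]1[c:1](C(F)(F)F)[cH:8][cH:10][cH:4][cH:5]1`: what sits on the atoms where bonds change? C1 carries the trifluoromethyl group, and its neighbour C3 carries the tert-butyl group. C4, the other bridgehead, carries a hydrogen, and so do its neighbours C5 and C10, and C8 beside C1. C9 is the carbonyl carbon, with a doubly bonded oxygen on it, and it is bonded to C1 on one side and to O7 on the other. O7 is the ring oxygen that ties C9 to C4.

As drawn, from left to right, this step is a retro-Diels-Alder loss of carbon dioxide from the bicyclic adduct of a 2-pyrone and an alkyne.

Now walk round the reactant with me. How many bridges join C1 and C4? Three, each of two atoms: C3 and C5, joined by a double bond; C8 and C10, joined by a double bond; and C9 and O7, the ester link. Any two of these bridges, with the two bridgeheads, make a six-membered ring, so the drawing holds three such rings.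

Which bonds have to go? Two bonds break, C1-C9 and C4-O7, and these are the two that tie the ester bridge to the bridgeheads. What leaves? C9 and O7 stay joined and depart with the carbonyl oxygen as carbon dioxide, and O7-C9 rises to a double bond.

And what stays behind? Six carbons in one ring, now a benzene ring. Walk it from C1: next comes C3 with the tert-butyl group, then C5, C4, C10 and C8, and so back to C1. C1 and C4, the bridgeheads of the reactant, now stand opposite each other in that ring. Each group stays on the atom that carried it in the reactant, so the trifluoromethyl group and the tert-butyl group end up on neighbouring ring carbons. The hydrogens stay on C4, C5, C8 and C10, and those four carbons fill the rest of the ring.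

At B3LYP-D3(BJ)/def2-SVP in the gas phase: electronic energies, counted from the minimum at the reactant end of the path; a bond's progress is the share made of its change in Wiberg bond order between the path's two ends.

14.2 kcal/mol is the barrier, -51.7 kcal/mol the reaction energy.

At the saddle point C1-C9 measures 1.79 Å (bond order 0.62) and C4-O7 measures 1.92 Å (bond order 0.44).

40%: so far, on the mean, the two breaking bonds have come at the saddle point; over 372 steps of the class, computed alike, the median is 39%, and the middle eight tenths run from 36% to 41%: this step lies at the upper edge of that span, within a point of its end.

Cut in two at their median reaction energy, -53.4 kcal/mol, these steps stand so: the more downhill half has its saddle points at a median of 39%, the other half at 39%: within a point of each other: in this class the two halves do not part; this step is of the less downhill half.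

Its class beside two others computed alike, in the order of their median reaction energies; each gives that median and the median of how far the bonds have come at the saddle points: this step's class, 372 steps: -53.4 kcal/mol, 39%; a [2,3]-sigmatropic rearrangement of an allylic sulfoxide or selenoxide (the Mislow-Evans type), 97 steps: -10.3 kcal/mol, 45%; a ring opening of an aziridine to an azomethine ylide, 51 steps: -1.2 kcal/mol, 58%.

Of every 100 steps of this step's class 0 have the bond in C1-C9's place further along at the saddle point, 83 the one in C4-O7's place, and in 17 the two are level or no call can be made; in this step C4-O7 is the further along.

Within 3 points of the median of this step's class: there lie eight of ten or more of its steps, and so much a next step of the class has to allow for. At the more reliable ωB97M-V/def2-TZVP the median reaction energy for the [2,3]-sigmatropic rearrangement of an allylic sulfoxide or selenoxide would be about -1 kcal/mol in place of -10.3 kcal/mol. At ωB97M-V/def2-TZVP the median reaction energy for the ring opening of an aziridine to an azomethine ylide would be about +7 kcal/mol in place of -1.2 kcal/mol, so over half of the steps counted for it are uphill, not downhill. By experiment, the equilibrium between an allylic sulfoxide and its sulfenate usually lies on the side of the sulfoxide.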